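`[cH:1]1[cH:3][cH:11][n:10][n:8][cH:4]1.CC(=O)N(C)[CH:5]=[CH2:2]>>CC(=O)N(C)[C@H:5]1[C@H:4]2[CH:1]=[CH:3][C@H:11]([N:10]=[N:8]2)[CH2:2]1`

`[cH:1]1[cH:3][cH:11][n:10][n:8][cH:4]1.CN(C)C(=O)[CH:5]=[CH2:2]>>CN(C)C(=O)[C@@H:5]1[C@@H:4]2[CH:1]=[CH:3][C@@H:11]([N:10]=[N:8]2)[CH2:2]1`

Taken from left to right as drawn, each of the two reactions is a Diels-Alder reaction of an azine with an alkene or allene.

Both reactions start from the same azine, a six-membered ring with two adjacent nitrogen atoms, and each joins it to an alkene with a methylene end: two molecules stand on the left-hand side and one on the right-hand side. The azine ring runs through C1, C3, C11, N10, N8 and C4. In the alkene, C2 is the methylene end and C5 carries the substituent. The right-hand side of each reaction is a bridged bicyclic ring system with C4 and C11 as bridgeheads, linked through C1-C3, through N10-N8 and through C2-C5. Two bonds form, C11-C2 and C4-C5. C2-C5 drops to a single bond. C11-N10, N8-C4, C3-C11 and C1-C4 drop to single bonds as well, and N10-N8 and C1-C3 rise to double bonds. The one group that is changed sits on C5. In the acetyl(methyl)amino member it is joined to C5 through its nitrogen atom; in the dimethylcarbamoyl member it is joined through its carbonyl carbon. On the left-hand side the group stands on an alkene carbon, and on the right-hand side on a bridge carbon bonded to C4 and C2: on each side, directly on an atom whose bonds change.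

A difference of 1.0 kcal/mol or less is too close to call; above that, the lower reaction energy is the more negative or less positive one; only the kind of energy changes; level and medium stay B3LYP-D3(BJ)/def2-SVP and the gas phase; reactants and products keep the structures optimised at B3LYP-D3(BJ)/def2-SVP, where their harmonic frequencies are computed as well; a reaction energy is, for both members, the difference between the separate, relaxed molecules of the two sides, left-hand side subtracted from right-hand side; in the free energies the temperature is 298.15 K and each molecule is an ideal gas at 1 atm; both reactions join two molecules into one; the entropy lost with the free motion of two molecules enters only the free energy, with a plus sign.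

The acetyl(methyl)amino member has a reaction energy of -2.1 kcal/mol in electronic energy, the dimethylcarbamoyl member one of -9.7 kcal/mol: a difference of 7.6 kcal/mol, and the dimethylcarbamoyl member lies lower.

In free energy the acetyl(methyl)amino member shows a reaction energy of 14.7 kcal/mol, the dimethylcarbamoyl member one of 8.3 kcal/mol, so that the dimethylcarbamoyl member lies 6.4 kcal/mol lower.

On paper, the dimethylcarbamoyl member's reaction forwards and the acetyl(methyl)amino member's backwards add up to an exchange, whose energy is the dimethylcarbamoyl member's reaction energy less the acetyl(methyl)amino member's.

The step from electronic energy to free energy changes the reaction energy of the acetyl(methyl)amino member by +16.8 kcal/mol and that of the dimethylcarbamoyl member by +18.0 kcal/mol; the difference was -7.6 kcal/mol and becomes -6.4 kcal/mol: a change of 1.2 kcal/mol.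

For 319 counted pairs from 277 reactions of the class, a reaction energy shifts by 18.9 kcal/mol in the median, a difference by 0.6 kcal/mol (sizes only); eight in ten differences change by 1.1 kcal/mol at most; ranking is possible in electronic energy for 233 pairs: in free energy the ranking comes out the same in 213, opposite in none, too close to call in 20; the pairs counted for the class include this pair.

Looking ahead to the next pair of this class, take the difference in free energy to be its value in electronic energy: within 1.1 kcal/mol of that value eight times out of ten; of the 233 ranked pairs the ranking survives in 213; one reaction energy alone shifts by 18.9 kcal/mol in the median, at least double the 0.6 kcal/mol of a difference; whether the harmonic treatment is right in itself, these counts do not say.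

This pair: a change of 1.2 kcal/mol in the difference, outside the 1.1 kcal/mol that covers eight pairs in ten; in electronic energy as in free energy, the lower reaction energy belongs to the dimethylcarbamoyl member.

How often such an estimate holds was counted on some computed cases of the class; for further cases it may hold less often.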